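Student: How does the ring get from oxygen to sulfur in this molecule, and how high is the barrier?

Tutor: Begin with the drawing: `CS[C:8](=[S:2])[O:6][c:4]1ccc(Cl)cc1>>CS[C:8]([S:2][c:4]1ccc(Cl)cc1)=[O:6]`. On the left, C8 carries a methylsulfanyl group, a double bond to S2 and a single bond to O6. O6 holds C4, a carbon of a benzene ring with a chlorine atom opposite C4. Both S2 and O6 sit on C8, and the methylsulfanyl group stays there on both sides.

As drawn, from left to right, this step is a 1,3 shift of an aryl group from oxygen to sulfur in O-aryl thiono compounds.

On the right, S2 holds C4 and O6 is double-bonded to C8. So C4-S2 forms and C4-O6 breaks. O6-C8 rises to a double bond, and C8-S2 drops to a single bond.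

Take the geometry next: how far does C4 stand from S2 and from O6 at the saddle point? The optimised structure has lengths of 2.31 Å for C4-S2 and 1.86 Å for C4-O6 at the transition state. Set beside these stand C4-O6 at 1.39 Å at the reactant end of the path and C4-S2 at 1.78 Å at the product end of the path.

Has one of the two bonds come further than the other? For that we need a convention: charges are IAO charges and bond orders are Wiberg bond orders in the IAO basis, at B3LYP-D3(BJ)/def2-SVP. The saddle point shows a bond order of 0.52 for C4-S2 at the transition state and a bond order of 0.42 for C4-O6. C4-S2 has made 51% of its change in bond order, and C4-O6 has made 55% of its change in bond order. At the transition state, C4-O6 and C4-S2 are about equally far along.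

And the two bonds to C8? The same structure has a bond order of 1.42 for O6-C8 at the transition state and a bond order of 1.32 for C8-S2.

Where does this point lie between reactant and product, and how does the path run? The saddle point is central, and along the path the bonds change in one stage.

What happens to the charge on the two atoms that trade the ring? For oxygen, the calculation sets O6 with a charge of -0.29 e at the reactant end of the path beside O6 with a charge of -0.37 e at the transition state. For sulfur, the pair is S2 with a charge of -0.15 e at the reactant end of the path and S2 with a charge of -0.04 e at the transition state.

Now your second question, the energy. Unless something else is named, barriers are counted from the reactant at its lowest located minimum and given in electronic energy, in the gas phase, at ωB97M-V/def2-TZVP//B3LYP-D3(BJ)/def2-SVP. The crossing of the ring has a barrier that comes to 41.8 kcal/mol in electronic energy above the reactant at its lowest located minimum at ωB97M-V/def2-TZVP//B3LYP-D3(BJ)/def2-SVP in the gas phase.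

Where does the step end? It closes with a -15.1 kcal/mol reaction energy in electronic energy between the reactant and the product, each at its lowest located minimum at ωB97M-V/def2-TZVP//B3LYP-D3(BJ)/def2-SVP in the gas phase.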